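`C1[CH2:2][CH:13]1[C:9]#[CH:4]` is the starting structure of the first reaction, and `C[C:3]1=[C:10](C)CN[CH:12]=[N:8]1` is the starting structure of the second reaction. The first molecule is a hydrocarbon: a ring of three carbon atoms that carries an ethynyl group. C13 is the ring carbon at which the two parts meet. It holds the hydrogen H13, the ring methylene carbon C2, a further unlabelled ring methylene and the alkyne carbon C9. C9 is joined by a triple bond to C4, the terminal carbon with a hydrogen of its own. The whole change is drawn as `C1[CH2:2][CH:13]1[C:9]#[CH:4]>>C([CH3:2])[C-:13]=[C:9]=[CH+:4]`. Two bonds break and one forms. C13-C2 breaks, which opens the three-membered ring. C13-H13 breaks and C2-H13 forms: H13 passes from C13 to the neighbouring carbon, and C2 turns from a methylene into a methyl group. The unlabelled methylene stays bonded to both C2 and C13 and now lies in an open chain, as part of an ethyl group on C13. In the unsaturated part C9-C13 rises to a double bond, and C4-C9 drops from a triple bond to a double bond. The product `C([CH3:2])[C-:13]=[C:9]=[CH+:4]` is a chain of five carbon atoms with two cumulated double bonds, drawn with a negative formal charge on C13 and a positive formal charge on C4. At the transition state three of the five named atoms form a ring, and a bond that changes lies outside that ring.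

The starting molecule of the second reaction is a six-membered ring with two nitrogen atoms. Going round it one meets C3, C10, an unlabelled methylene, an unlabelled nitrogen bearing a hydrogen, C12 and N8, which is bonded back to C3. C3 and C10 are joined by a double bond and each carries a methyl group. C12 bears one hydrogen and is joined to N8 by a double bond. The two double bonds are linked through the single bond from C3 to N8. The change is drawn as `C[C:3]1=[C:10](C)CN[CH:12]=[N:8]1>>C[C:3]1=[N:8][CH:12]2NC[C:10]21C`. One bond forms and none breaks. C10-C12 forms across the ring. C3-C10 drops to a single bond, C3-N8 rises to a double bond, and C12-N8 drops to a single bond. The product `C[C:3]1=[N:8][CH:12]2NC[C:10]21C` is bicyclic: two four-membered rings share the new bond, one made of C3, N8, C12 and C10, the other of C12, the unlabelled nitrogen, the methylene and C10. C10 ends with four carbon neighbours. C12 keeps its hydrogen and ends bonded to both nitrogen atoms and to C10. At the transition state the reacting atoms form a ring of four atoms.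

Read side by side, the drawings share several features. Each reaction turns one molecule into an isomer, with every atom kept. Each shifts multiple bonds along a chain of named atoms. The drawings also differ in many points. The first reaction opens a ring and the second reaction closes one. The first molecule holds carbon and hydrogen alone, the second also nitrogen. Formal charges are drawn in the product of the first reaction and are absent from the product of the second reaction. Which atoms take part in bond making and bond breaking? Read from the lists of changing bonds, in the first reaction a hydrogen is among the atoms whose bonds form or break, in the second reaction none is; both start from one molecule and end as one. How high is each barrier, and what happens to it on the way from electronic energy to free energy?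

All barriers here stand at ωB97M-V/def2-TZVP on geometries from B3LYP-D3(BJ)/def2-SVP in the gas phase; each barrier is counted from the minimum at the reactant end of the path. Zero-point and thermal terms come from the frequencies at B3LYP-D3(BJ)/def2-SVP, at 298.15 K. For the first reaction, in kcal/mol: 66.6 in electronic energy, 63.3 with zero-point energy, 63.3 as an enthalpy, 63.2 as a free energy (harmonic, 1 atm), 63.2 as a free energy (low modes after Grimme, 1 M). From electronic energy to free energy, the second reaction's barrier in kcal/mol reads 65.0, 63.0 (zero-point energy added), 62.7 (enthalpy), 63.7 (free energy, harmonic, 1 atm), 63.4 (free energy, low modes after Grimme, 1 M). What does the zero-point energy do to each barrier? In the calculation, adding zero-point energy moves the first reaction's barrier by -3.3 kcal/mol and the second reaction's by -2.0 kcal/mol: the first reaction's step is the lower by 1.3 kcal/mol. And the thermal step behind the enthalpy? By the computed thermal terms, from enthalpy to free energy (harmonic, 1 atm) the second reaction's barrier shifts by +1.0 kcal/mol and the first reaction's by -0.1 kcal/mol; 1.1 kcal/mol lies between the two steps, and the higher one is the second reaction's. Where do the two zero-point steps stand among other computed reactions of their kinds? -3.3 kcal/mol is the first reaction's zero-point step; the 2,900 computed reactions from one molecule with a hydrogen among the atoms whose bonds form or break have a median of -3.7 kcal/mol, with the first tenth at -5.5 kcal/mol and the last at -2.6 kcal/mol: it lies between the two tenths. Among the 4,051 computed reactions from one molecule with no hydrogen among the atoms whose bonds form or break the zero-point step has a median of -1.8 kcal/mol and its first and last tenth at -3.3 kcal/mol and -0.8 kcal/mol: the second reaction's, -2.0 kcal/mol, lies between these two tenths. The final kind of energy changes the standard state. Moving the standard state from 1 atm to 1 M leaves both free-energy barriers as they are: in each reaction one species goes in and one saddle point comes out. Which barrier stands above the other at each end of the series? According to the computed values, in electronic energy the first reaction's barrier is the higher by 1.6 kcal/mol; in free energy (low modes after Grimme, 1 M) the second reaction's is, by 0.2 kcal/mol: the order has turned round. How does this pair stand among pairs like it? In this pair, the zero-point step is the lower where a hydrogen is among the atoms whose bonds form or break, as in 81 of 100 pairs of this kind.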